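`O[CH2:5][OH:2].[H]/[N:6]=[N:8]/N=C`

Two bonds have to form, H5-N8 and H2-N6, and two have to break, C5-H5 and O2-H2. Both hydrogens start on `O[CH2:5][OH:2]`: H5 sits on C5, and H2 sits on O2 of the same molecule. Both end on the nitrogen pair of `[H]/[N:6]=[N:8]/N=C`, where H5 goes to N8 and H2 goes to N6. In the same step C5-O2 rises to a double bond and N8-N6 drops to a single bond. The second hydroxyl group on C5 and the nitrogen with the methylene end, attached to N8, keep their drawn bonds. The products are `O=CO` and `C=NNN`. At the saddle point the reacting atoms form a ring of six atoms.

The saddle point and the minima on both sides were optimised at B3LYP-D3(BJ)/def2-SVP in the gas phase. The two other levels, B3LYP/def2-SVP and M06-2X/def2-TZVP, are single points on those geometries. How high is the barrier for this one step, and by how much does the number differ from level to level? What does each level give for the reaction energy? For the energies of this discussion, the level is B3LYP-D3(BJ)/def2-SVP in the gas phase and the energies are given in electronic energy, unless something else is named; a barrier is counted from the separated molecules.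

The first of the other levels differs from the geometry's own level in the dispersion term. At B3LYP-D3(BJ)/def2-SVP, in electronic energy, the D3(BJ) dispersion term lowers the barrier, counted from the separated molecules, by 4.0 kcal/mol. The second of the other levels has a different functional and a different basis set. In electronic energy in the gas phase, the change from B3LYP-D3(BJ)/def2-SVP to M06-2X/def2-TZVP//B3LYP-D3(BJ)/def2-SVP raises the barrier, counted from the separated molecules, by 12.3 kcal/mol.

What, then, are the barriers themselves for this saddle point? The barrier in electronic energy above the separated molecules in the gas phase, always with the saddle point and the minima on both sides as optimised at B3LYP-D3(BJ)/def2-SVP, comes to 19.7 kcal/mol at B3LYP-D3(BJ)/def2-SVP, 23.7 kcal/mol at B3LYP/def2-SVP and 32.0 kcal/mol at M06-2X/def2-TZVP.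

The reaction energies take the same three levels in the same order, from the relaxed molecules on one side of the step to those on the other. The calculation finds a -25.5 kcal/mol reaction energy in electronic energy between the separate, relaxed molecules of the two sides at B3LYP-D3(BJ)/def2-SVP in the gas phase. Next comes a -25.0 kcal/mol reaction energy in electronic energy between the separate, relaxed molecules of the two sides at B3LYP/def2-SVP//B3LYP-D3(BJ)/def2-SVP in the gas phase. The third level gives a -20.7 kcal/mol reaction energy in electronic energy between the separate, relaxed molecules of the two sides at M06-2X/def2-TZVP//B3LYP-D3(BJ)/def2-SVP in the gas phase.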